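Take a look at this molecule with me: `C[C@:3]1([CH:4]=O)[CH:2]=[CH:8][CH:6]=[C:5]1c1cccnc1`. What sits where? The ring has five carbons. C3 carries a methyl group and a formyl group, and C4 is the carbon of that formyl group. On one side of C3 stands C2, which bears only hydrogen. On the other side stands C5, which bears the pyridyl ring. C2 is double-bonded to C8 and C5 to C6, and C8 and C6 are joined to each other, so the ring holds a diene with C2 and C5 as its ends.

What can the formyl group do from here? C4 can leave C3 and move to either neighbour, and that gives you a fork.

Here is the first branch, the shift away from the group: `C[C@:3]1([CH:4]=O)[CH:2]=[CH:8][CH:6]=[C:5]1c1cccnc1>>C[C:3]1=[C:5](c2cccnc2)[CH:6]=[CH:8][C@@H:2]1[CH:4]=O`. C4-C2 forms and C4-C3 breaks. C3-C5 and C8-C6 rise to double bonds, while C2-C8 and C6-C5 drop to single bonds. The pyridyl ring stays on C5, and C2 ends up with its hydrogen and the formyl group.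

Here is the second branch, the shift onto the substituted carbon: `C[C@@:3]1([CH:4]=O)[CH:2]=[CH:8][CH:6]=[C:5]1c1cccnc1>>C[C:3]1=[CH:2][CH:8]=[CH:6][C@:5]1(c1cccnc1)[CH:4]=O`. The reactant is drawn here as the mirror image of the one on the first branch, but either enantiomer can take either path. C4-C5 forms and C4-C3 breaks. C3-C2 and C6-C8 rise to double bonds, while C5-C6 and C8-C2 drop to single bonds. C5 ends up carrying both the pyridyl ring and the formyl group. C4-C3 breaks on both branches, and they part at the carbon that receives C4.

What would you expect from the structures alone? The forecaster reasoned that the difference would lie in the receiving carbon and in the product. The forecaster expected C2 to take the formyl carbon with the pyridyl ring out of the way. It reasoned that the pyridyl ring would stay conjugated with the diene on that path. The forecaster reasoned that the approach to C5 would twist the pyridyl ring and that the ring would lose its conjugation. It expected a less stable product there, with part of that difference already felt at the transition state. It also thought that the formyl carbon would prefer C2 as the diene end with the larger orbital coefficient. The forecaster expected that the shift away from the group would have the lower barrier, and it guessed a size for the gap.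

Barriers are counted from the reactant at its lowest located minimum; unless something else is named they are given in electronic energy, in the gas phase, at ωB97M-V/def2-TZVP//B3LYP-D3(BJ)/def2-SVP. The blind forecast that the shift away from the group path would have the lower barrier holds: the barrier in electronic energy above the reactant at its lowest located minimum at ωB97M-V/def2-TZVP//B3LYP-D3(BJ)/def2-SVP in the gas phase on the shift away from the group path, 15.5 kcal/mol, is lower than that on the shift onto the substituted carbon path, 16.7 kcal/mol. On the size of the gap, the blind forecast of 3.0 kcal/mol for the gap by which the shift away from the group path would lie below the other, both barriers taken in electronic energy above the reactant at its lowest located minimum at ωB97M-V/def2-TZVP//B3LYP-D3(BJ)/def2-SVP in the gas phase, came out 1.8 kcal/mol too large, which counts as a hit.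

And the fork? The shift away from the group path is favoured over the shift onto the substituted carbon path, of the paths computed. In numbers, the barrier in electronic energy above the reactant at its lowest located minimum at ωB97M-V/def2-TZVP//B3LYP-D3(BJ)/def2-SVP in the gas phase of the shift away from the group path lies 1.2 kcal/mol below that of the shift onto the substituted carbon path.

Now go to the saddle points. Follow C4 on each branch, and ask how far it sits from the carbon it leaves and from the carbon it reaches. A word on conventions: the charges are IAO charges and the bond orders are of Wiberg's kind, in the IAO basis, at B3LYP-D3(BJ)/def2-SVP. The first branch has its saddle point with 1.84 Å for C4-C2 and 1.86 Å for C4-C3 at the transition state of the shift away from the group path. How far has each bond come there? At the transition state of the shift away from the group path, C4-C3 and C4-C2 are about equally far along. On the second branch the saddle point shows 1.90 Å for C4-C5 and 1.92 Å for C4-C3 at the transition state of the shift onto the substituted carbon path. Where does each saddle point stand along its path? The transition state is central in both paths.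

What can you set side by side? Take C4-C3 on the two branches: C4-C3 at the transition state of the shift onto the substituted carbon path, 1.92 Å, is longer than that bond at the transition state of the shift away from the group path, 1.86 Å. Does the C4-C3 distance at the transition state go along with the barrier here?

In this pair the lower barrier in electronic energy above the reactant at its lowest located minimum at ωB97M-V/def2-TZVP//B3LYP-D3(BJ)/def2-SVP in the gas phase goes with the shorter C4-C3 distance at the transition state.

Now the charges. The two paths are about the same in the charge on C4 and the charge on C3, all at the transition state. On the receiving carbons the calculation has -0.15 e on C2 at the transition state of the shift away from the group path, and beside it -0.01 e on C5 at the transition state of the shift onto the substituted carbon path.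

Next come the products: the reaction energy in electronic energy between the separate, relaxed molecules of the two sides at ωB97M-V/def2-TZVP//B3LYP-D3(BJ)/def2-SVP in the gas phase on the shift onto the substituted carbon path, 3.4 kcal/mol, is higher than that on the shift away from the group path, 0.3 kcal/mol.

Now set a second pair of barriers beside the pair you have: the barrier in electronic energy above the reactant at its lowest located minimum at B3LYP-D3(BJ)/def2-SVP in the gas phase on the shift away from the group path, 15.4 kcal/mol, is lower than that on the shift onto the substituted carbon path, 16.7 kcal/mol.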